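The reactant `C[C:5](=O)[O:4]/[CH:9]=[C:6](/C(=O)C(F)(F)F)[C:3](C)=[O:7]` carries an acetyl group on the oxygen O4, with C5 as its carbonyl carbon. O4 stands on the methine carbon C9, and C9 is double-bonded to C6. C6 bears a trifluoroacetyl group and the carbonyl carbon C3, which holds a methyl group and the oxygen O7. The other side of the arrow is `C[C:5](=O)[O:7]/[C:3](C)=[C:6](/C(=O)C(F)(F)F)[CH:9]=[O:4]`, where the acetyl group sits on O7 and C9 is a formyl carbon bearing O4. O7-C5 forms and O4-C5 breaks. C3-C6 and C9-O4 each rise to a double bond, while O7-C3 and C6-C9 each drop to a single bond.

The step drawn here, read from left to right, is a 1,5-shift of an acyl group between the two oxygens of an enol ester of a 1,3-dicarbonyl compound.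

The forecaster pictured a polar cyclic transition state in which an acyl fragment would bridge a delocalized anion. It reasoned that the trifluoroacetyl group and the second acyl group on C6 should stabilize negative charge on that framework and lower the barrier relative to a simple enol acetate. The forecaster judged the acetyl group a modest acyl donor, and it expected a barrier below those of typical carbon-carbon shifts. On the reaction energy the forecaster reasoned that a ketone carbonyl should be more stable than an aldehyde carbonyl, which would favour the reactant. It argued that the more substituted alkene of the product should partly compensate. The forecaster concluded that the step should be nearly thermoneutral and slightly uphill.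

Unless something else is named, an energy here is an electronic energy at ωB97M-V/def2-TZVP on geometries from B3LYP-D3(BJ)/def2-SVP in the gas phase, and a barrier is counted from the reactant at its lowest located minimum. For the climb from the reactant to the saddle point, the calculation finds an 11.1 kcal/mol barrier in electronic energy above the reactant at its lowest located minimum at ωB97M-V/def2-TZVP//B3LYP-D3(BJ)/def2-SVP in the gas phase. As to the height of that climb, the blind forecast of 22.0 kcal/mol for the barrier in electronic energy above the reactant at its lowest located minimum at ωB97M-V/def2-TZVP//B3LYP-D3(BJ)/def2-SVP in the gas phase was 10.9 kcal/mol too high.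

One saddle point can carry several numbers, all correct for what they are. Across the levels of theory, the barrier in electronic energy above the reactant at its lowest located minimum in the gas phase, always with the saddle point and the minima on both sides as optimised at B3LYP-D3(BJ)/def2-SVP, comes to 7.9 kcal/mol at B3LYP-D3(BJ)/def2-SVP, 7.7 kcal/mol at B3LYP-D3(BJ)/6-31G(d), 12.4 kcal/mol at M06-2X/6-31G(d), 11.9 kcal/mol at ωB97X-D/def2-TZVP and 11.1 kcal/mol at ωB97M-V/def2-TZVP. Three of these levels can be set against the level of the geometries. Going from B3LYP-D3(BJ)/def2-SVP to B3LYP-D3(BJ)/6-31G(d)//B3LYP-D3(BJ)/def2-SVP, in electronic energy in the gas phase, moves the barrier, counted from the reactant at its lowest located minimum, by 0.2 kcal/mol, which counts as about the same. Going from B3LYP-D3(BJ)/def2-SVP to M06-2X/6-31G(d)//B3LYP-D3(BJ)/def2-SVP, in electronic energy in the gas phase, raises the barrier, counted from the reactant at its lowest located minimum, by 4.5 kcal/mol. In the same comparison, going from B3LYP-D3(BJ)/def2-SVP to ωB97X-D/def2-TZVP//B3LYP-D3(BJ)/def2-SVP, in electronic energy in the gas phase, raises the barrier, counted from the reactant at its lowest located minimum, by 4.0 kcal/mol.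

Continuum models of a solvent come last. Going from the gas phase to a conductor-like polarizable continuum model of acetonitrile at B3LYP-D3(BJ)/def2-SVP, in electronic energy, moves the barrier, counted from the reactant at its lowest located minimum, by 0.3 kcal/mol, which counts as about the same, and going from the gas phase to the SMD (solvation model based on density) continuum model of acetonitrile at B3LYP-D3(BJ)/def2-SVP, in electronic energy, moves the barrier, counted from the reactant at its lowest located minimum, by 0.2 kcal/mol, which counts as about the same. Going from the gas phase to a conductor-like polarizable continuum model of toluene at B3LYP-D3(BJ)/def2-SVP, in electronic energy, moves the barrier, counted from the reactant at its lowest located minimum, by 0.2 kcal/mol, which counts as about the same, and going from the gas phase to the SMD (solvation model based on density) continuum model of toluene at B3LYP-D3(BJ)/def2-SVP, in electronic energy, moves the barrier, counted from the reactant at its lowest located minimum, by 0.3 kcal/mol, which counts as about the same.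

What remains is where the step leads. The path ends with a reaction energy in electronic energy between the minima at the two ends of the path at ωB97M-V/def2-TZVP//B3LYP-D3(BJ)/def2-SVP in the gas phase that comes to 1.4 kcal/mol. The geometry's own level has a reaction energy in electronic energy between the minima at the two ends of the path at B3LYP-D3(BJ)/def2-SVP in the gas phase that comes to 0.4 kcal/mol. The calculation also holds a reaction energy in electronic energy between the separate, relaxed molecules of the two sides at ωB97M-V/def2-TZVP//B3LYP-D3(BJ)/def2-SVP in the gas phase that comes to 2.4 kcal/mol. The blind forecast of 2.0 kcal/mol for the reaction energy in electronic energy between the separate, relaxed molecules of the two sides at ωB97M-V/def2-TZVP//B3LYP-D3(BJ)/def2-SVP in the gas phase was 0.4 kcal/mol too low, which counts as a hit.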